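I start at the reactant end of the path, and I start with the drawing. The reaction is `C[N:3](C)[C:6][CH2:7]Oc1ccccc1>>C[N:3](C)/[CH:6]=[CH:7]\Oc1ccccc1`. The step drawn here, read from left to right, is a 1,2-shift of hydrogen in a singlet carbene.

I read the left side atom by atom. C6 is the carbene carbon. It has two neighbours, N3 and C7. N3 carries two methyl groups besides C6. C7 carries C6, the oxygen of the phenoxy group and two hydrogens. H7 is one of those two hydrogens.

Now I read the right side. C6 has three neighbours: N3, C7 and the former H7. C7 has three as well: C6, the oxygen and its remaining hydrogen. The six-membered ring of the phenoxy group is drawn alike on both sides, and so are the two methyl groups. No formal charge is drawn on either side. The drawing has one reactant and one product, so nothing joins from outside.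

I commit to what the drawing demands. H7-C7 breaks. H7-C6 forms. C7-C6 rises to a double bond. I write the count down: one bond forms, one bond breaks. C7 is where H7 starts. C6 is where H7 ends up. N3 stays on C6 in the drawing, and the oxygen stays on C7.

Now I need numbers, and I fix their terms. What follows is electronic energy at B3LYP-D3(BJ)/def2-SVP in the gas phase wherever nothing else is named, with each barrier counted from the minimum at the reactant end of the path. Charges are IAO charges and bond orders are Wiberg bond orders in the IAO basis.

I watch H7 with its two partners, C7 and C6, and at 2% of the stretch of the path in which the bonds change the electronic energy at B3LYP-D3(BJ)/def2-SVP in the gas phase is 6.2 kcal/mol above the minimum at the reactant end of the path, with H7-C6 at 1.79 Å (bond order 0.06), H7-C7 at 1.13 Å (0.85).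

I stay with H7. Where does the transition state lie? The transition state comes at 49% of the stretch of the path in which the bonds change, and judged by how far the bond changes have come at the transition state, 48% on average (under 40% early, over 60% late), the transition state is central; the per cent of the stretch says where it lies on the way, which is another measure. Along the path the bonds change in one stage.

How high is the transition state? The calculation gives a barrier in electronic energy above the minimum at the reactant end of the path at B3LYP-D3(BJ)/def2-SVP in the gas phase that comes to 24.2 kcal/mol. Beside it I set a barrier in electronic energy above the minimum at the reactant end of the path at ωB97M-V/def2-TZVP//B3LYP-D3(BJ)/def2-SVP in the gas phase that comes to 25.9 kcal/mol.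

I follow H7 on toward C6, and at 77% of the stretch of the path in which the bonds change the electronic energy at B3LYP-D3(BJ)/def2-SVP in the gas phase is 11.0 kcal/mol above the minimum at the reactant end of the path, with H7-C6 at 1.18 Å (bond order 0.77), H7-C7 at 1.60 Å (0.14).

The point at 77% of that stretch is not the path's end: its energy stands 44.2 kcal/mol above the minimum at the product end of the path. The step has a reaction energy in electronic energy between the minima at the two ends of the path at B3LYP-D3(BJ)/def2-SVP in the gas phase that comes to -33.2 kcal/mol.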